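Aryl rings bearing chlorine stand side by side on a heteroaromatic ring in compound P, `O=C(NC1CCCCC1)c1o[c:8](-[c:1]2ccc(Cl)cc2Cl)[c:7](-[c:4]2[cH:3]cc(Cl)c[c:5]2[Cl:6])[n:2]1`, and in compound Q, `O=C(NC1CCCCC1)c1c[n:14][c:12](-[c:15]2[cH:10]ccc[c:11]2[Cl:9])[c:16](-[c:13]2ccccc2Cl)n1`. The moving part of compound P is C4-C7, which joins a dichlorophenyl ring to an oxazole ring. The moving part of compound Q is C15-C12, which joins a chlorophenyl ring to a pyrazine ring. In each the step is the passage of two joined aromatic rings through one plane. Of the four atoms beside the axis of compound P, C5 bears a chlorine, C3 bears a hydrogen, C8 bears an aryl ring and N2 is bare. Of the four atoms beside the axis of compound Q, C10 bears a hydrogen, C11 bears a chlorine, N14 is bare and C16 bears an aryl ring. The pattern of neighbours is alike in both drawings, with one ring nitrogen and one aryl-bearing ring carbon on the heteroaromatic side. What differs at the moving part is the ring that holds these atoms: N2 belongs to the oxazole, whose C8 also carries the ring oxygen, and N14 belongs to the pyrazine, whose C16 also carries the other ring nitrogen. The molecules differ in more than the groups next to the axis. Each phenyl ring of compound P carries a further chlorine opposite its point of attachment, whereas each phenyl ring of compound Q carries a single chlorine beside that point. Both molecules also hold a carboxamide whose nitrogen bears a cyclohexyl ring. In the oxazole this group sits on the carbon between the ring oxygen and N2, and in the pyrazine it sits on a carbon bonded to the ring nitrogen that adjoins C16. OrbMol v2, a neural network potential, gave the geometries and energies. Each path runs from a starting form through a saddle point to an end form with the same drawing. One saddle point was located for each molecule, and no further one was sought. The geometry of compound P comes first. At the saddle point C5 of compound P faces N2 and C3 faces C8. At the start the twist about C4-C7 of compound P is about 55°, at the saddle point 3°, at the end about 55°. At the saddle point, where C5 of compound P meets N2, Cl6···N2 is down to 2.92 Å. A turn about C8-C1 of compound P comes with the motion. The potential's training target was ωB97M-V/def2-TZVPD, which it reproduces approximately. The geometry of compound Q follows in the same order. Going through the plane brings C11 of compound Q past N14 and C10 past C16. The twist about C15-C12 of compound Q moves from about 75° through 2° at the saddle point to about 55°. At the saddle point, where C11 of compound Q meets N14, Cl9···N14 is down to 2.81 Å. C16-C13 of compound Q turns as well on the way. Numbers mean electronic energy, gas phase, with barriers from the starting form. The calculation gives a barrier of 5.3 kcal/mol for compound P and a 12.7 kcal/mol barrier for compound Q. One starting conformer of each molecule was followed. End minus start of compound P is 0.8 kcal/mol, too little to call one the lower. End minus start of compound Q is 0.7 kcal/mol, too little to call one the lower. From compound P to compound Q the barrier goes up by 7.4 kcal/mol.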